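`CC[C:6](C)=[N+:4]=[N-:5].C[CH:7]=[CH2:9]`

Let us take this case bond by bond. The bonds to be made are C6-C9 and N5-C7. Nothing is broken outright. You can read that off the labelled reaction `CC[C:6](C)=[N+:4]=[N-:5].C[CH:7]=[CH2:9]>>CC[C@:6]1(C)[N:4]=[N:5][C@@H:7](C)[CH2:9]1`.

Look at the two partners. One is `CC[C:6](C)=[N+:4]=[N-:5]`: C6 carries an ethyl group and a methyl group and is joined to N4, which is joined to the terminal N5. As drawn, N4 holds the positive formal charge and N5 the negative one. The other partner is `C[CH:7]=[CH2:9]`: C7 bears the methyl group, and C9 is the methylene end. In the product `CC[C@:6]1(C)[N:4]=[N:5][C@@H:7](C)[CH2:9]1` you find a ring of five atoms, with C9 bonded to C6 and C7 bonded to N5. What happens to the bonds that were already there? C6-N4 drops to a single bond, and C9-C7 drops to a single bond. The nitrogen-nitrogen link is drawn double on both sides, so the drawing tells you nothing about it.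

At the transition state the reacting atoms C6, N4, N5, C7 and C9 form a ring of five atoms. That leaves you with questions the drawing does not answer. Does the path have an intermediate on it? Where on the path does the transition state lie? How high is it? And at which point does each of the two new bonds reach the middle of its change?

Two conventions, then we walk. On bonding, bond orders are Wiberg bond orders in the IAO basis. On energies, what follows is electronic energy at B3LYP-D3(BJ)/def2-SVP in the gas phase wherever nothing else is named, with each barrier counted from the complex of the two partners.

Start at the reactant end and look at the two gaps that have to close, carbon to carbon and nitrogen to carbon. 2% into the stretch of the path in which the bonds change, the electronic energy at B3LYP-D3(BJ)/def2-SVP in the gas phase stands at 5.7 kcal/mol above the complex of the two partners; C6-C9 is 2.66 Å long (bond order 0.06), N5-C7 is 2.67 Å long (0.05).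

Now, is there a stop on the way? In the calculation, the path runs in one stage. Where is the top? You find that the transition state lies at 38% of the stretch of the path in which the bonds change, and judged by how far the bond changes have come, the transition state is early.

How high is that top? The path's own geometry level yields a 13.7 kcal/mol barrier in electronic energy above the complex of the two partners at B3LYP-D3(BJ)/def2-SVP in the gas phase. Re-evaluating the energy on the same geometries gives a 15.7 kcal/mol barrier in electronic energy above the complex of the two partners at ωB97M-V/def2-TZVP//B3LYP-D3(BJ)/def2-SVP in the gas phase.

Next, watch each new bond by itself. For the carbon-carbon bond, C6-C9 reaches half of its change at 48% of the stretch of the path in which the bonds change. For the nitrogen-carbon bond, N5-C7 reaches half of its change at 54% of that stretch.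

Finally, go to the product end and look at the same two distances again, now inside the closed ring. 97% into the stretch of the path in which the bonds change, the electronic energy at B3LYP-D3(BJ)/def2-SVP in the gas phase stands at 25.0 kcal/mol below the complex of the two partners; C6-C9 is 1.62 Å long (bond order 0.95), N5-C7 is 1.66 Å long (0.88).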